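Before anything else, look at the two ends of the chain in this step: `c1coc(/[CH:4]=[CH:5]/[CH:3]=[CH:1]\[CH:2]=[CH:7]/[CH:8]=[CH2:10])c1>>c1coc([C@@H:4]2[CH2:10]\[CH:8]=[CH:7]/[CH:2]=[CH:1]\[CH:3]=[CH:5]/2)c1`. What sits on the reacting atoms? C4 carries a furan ring, joined through the ring carbon next to the oxygen, and C5 is its neighbour in the chain. C10 is a plain methylene end, with C8 next to it. Between these two ends you can count four double bonds, alternating with single bonds. On the right of the arrow you find an eight-membered ring, with the furan ring attached at C4.

Which bonds change as drawn? C10-C4 forms. C10-C8 and C5-C4 each drop to a single bond, as do C7-C2 and C1-C3. C8-C7, C2-C1 and C3-C5 each rise to a double bond.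

The step drawn here, read from left to right, is an 8 pi electrocyclic ring closure of an octatetraene. The barrier is counted from the lowest conformer of the tetraene; the reactant end of the computed path is a coiled form of the chain that lies above that conformer, so a height counted from that end is smaller and is not the barrier of the reaction.

You now have two open questions. How high is the barrier to closing this ring? And how far does that number differ from one level to another?

The saddle point and the minima on both sides were optimised at B3LYP-D3(BJ)/def2-SVP, and each other level you meet today is a single point on those geometries. Here the level is B3LYP-D3(BJ)/def2-SVP in the gas phase, energies are told in electronic energy and a barrier is measured from the reactant at its lowest located minimum, save where something else is named.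

What does a change of level do to the barrier? Start with the level that shares the name of the functional: from B3LYP-D3(BJ)/def2-SVP to B3LYP/6-31G(d)//B3LYP-D3(BJ)/def2-SVP the barrier, counted from the reactant at its lowest located minimum, rises by 4.9 kcal/mol (this shift includes the effect of dropping the dispersion correction); both barriers are in electronic energy in the gas phase. Next comes the level with a functional of another name: from B3LYP-D3(BJ)/def2-SVP to M06-2X/6-311+G(d,p)//B3LYP-D3(BJ)/def2-SVP the barrier, counted from the reactant at its lowest located minimum, rises by 1.4 kcal/mol; both barriers are in electronic energy in the gas phase.

Those are the shifts. And the barriers themselves? On the geometries optimised at B3LYP-D3(BJ)/def2-SVP, the saddle point's and those of the minima on both sides, the barrier in electronic energy above the reactant at its lowest located minimum in the gas phase comes to 13.9 kcal/mol at B3LYP-D3(BJ)/def2-SVP, 18.8 kcal/mol at B3LYP/6-31G(d) and 15.3 kcal/mol at M06-2X/6-311+G(d,p).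

Now turn to the far end of the step. Where does the ring lie relative to the open chain? The geometry's own level gives a -1.9 kcal/mol reaction energy at B3LYP-D3(BJ)/def2-SVP in the gas phase, in electronic energy, between the reactant and the product, each at its lowest located minimum. The first single point gives a 2.8 kcal/mol reaction energy at B3LYP/6-31G(d)//B3LYP-D3(BJ)/def2-SVP in the gas phase, in electronic energy, between the reactant and the product, each at its lowest located minimum. The second gives a -7.6 kcal/mol reaction energy at M06-2X/6-311+G(d,p)//B3LYP-D3(BJ)/def2-SVP in the gas phase, in electronic energy, between the reactant and the product, each at its lowest located minimum.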